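What the forecaster could see in this case were the structures, the bonds that change, the level and the medium; what it could not see was any number of the calculation. The reaction as drawn is `C[Se@:3](=[O:5])[CH:2]1CCC(C#N)(C#N)C[CH2:6]1>>C[Se:3][OH:5].N#CC1(C#N)CC[CH:2]=[CH:6]C1`. The step drawn here, read from left to right, is a selenoxide syn elimination.

The structures can be read directly. In the reactant, Se3 carries a methyl group, the oxygen O5 and the ring carbon C2. C6 is the ring neighbour of C2 and bears H6. The six-membered ring also holds a carbon with two cyano groups, joined through one methylene group to C6 and through two methylene groups to C2. As drawn, H6-O5 forms, and H6-C6 and C2-Se3 break. C6-C2 rises to a double bond, and Se3-O5 drops to a single bond. At the transition state, the reacting atoms C2, Se3, O5, H6 and C6 form a ring of five atoms.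

The forecaster reasoned that all these changes would run in a single concerted step. It argued that the cost of losing the carbon-selenium bond would be paid back progressively by the growing oxygen-hydrogen bond and the developing double bond. It thought the two cyano groups too distant to act on that double bond, and it judged the methyl group a spectator. It expected the ring to add some cost, since H6 would have to lie syn to the oxygen and the oxygen would have to reach across a pinched five-membered arrangement. The forecaster reasoned that the intrinsic cost would be low because the selenium-oxygen unit should act as a strong internal base and the carbon-selenium bond should be weak and long. On this reasoning the forecaster expected a barrier built from that low intrinsic cost plus the ring's added cost. The forecaster pictured the new oxygen-hydrogen contact as a stretched bond at the transition state. It expected the carbon-selenium bond to be lengthened and still unsevered, since that weak bond should need little stretch for the double bond to start forming. The forecaster judged that the transition state would look roughly midway along the path.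

The geometry comes next. Of the two bonds to the migrating hydrogen, the one to carbon starts from H6-C6 at 1.10 Å at the reactant end of the path, and the one to oxygen ends at H6-O5 at 0.97 Å at the product end of the path. Between those ends stands the optimised saddle point, with H6-C6 at 1.33 Å at the transition state and H6-O5 at 1.27 Å. The forecast of 1.30 Å for H6-O5 turned out 0.03 Å too long, which counts as a hit. The bond to selenium runs from C2-Se3 at 2.02 Å at the reactant end of the path to C2-Se3 at 2.47 Å at the transition state. The forecast of 2.35 Å for C2-Se3 turned out 0.12 Å too short, which counts as a hit.

Energies are the second question. Unless something else is named, an energy here is an electronic energy at ωB97M-V/def2-TZVP on geometries from B3LYP-D3(BJ)/def2-SVP in the gas phase and a barrier is counted from the minimum at the reactant end of the path. The balance of the whole step is a -9.2 kcal/mol reaction energy in electronic energy between the minima at the two ends of the path at ωB97M-V/def2-TZVP//B3LYP-D3(BJ)/def2-SVP in the gas phase. For the climb to the saddle point, the calculation gives a barrier of 24.5 kcal/mol in electronic energy above the minimum at the reactant end of the path at ωB97M-V/def2-TZVP//B3LYP-D3(BJ)/def2-SVP in the gas phase. The blind forecast of 21.0 kcal/mol for the barrier in electronic energy above the minimum at the reactant end of the path at ωB97M-V/def2-TZVP//B3LYP-D3(BJ)/def2-SVP in the gas phase turned out 3.5 kcal/mol too low.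

What remains is the electronic look of the saddle point. Charges are IAO charges and bond orders are Wiberg bond orders in the IAO basis, at B3LYP-D3(BJ)/def2-SVP. The migrating hydrogen's new bond stands at a bond order of 0.42 for H6-O5 at the transition state. The bond order of H6-C6 at the transition state, 0.47, and that of C2-Se3, 0.46, are about the same. The computed orders also include a bond order of 1.30 for C6-C2 at the transition state and a bond order of 1.08 for Se3-O5. Selenium enters with a charge of 1.08 e on Se3 at the reactant end of the path and then shows a charge of 0.71 e on Se3 at the transition state. The oxygen pair of values is a charge of -0.88 e on O5 at the reactant end of the path and a charge of -0.71 e on O5 at the transition state. The ring carbon that loses selenium has a charge of -0.25 e on C2 at the reactant end of the path and a charge of -0.12 e on C2 at the transition state.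

How far the bonds have come can be stated bond by bond. H6-O5 has covered 49% of the way to its product bond order. H6-C6 has covered 51% of the way to its product bond order. Along the path H6-C6 and H6-O5 change together, and H6-C6 and H6-O5 are about equally far along at the transition state. C2-Se3 has covered 45% of the way to its product bond order at the transition state, and on average the three forming and breaking bonds stand at 48% of their change in bond order. The path runs in one stage. As to the position of the saddle point on that path, the blind forecast that the transition state would be central holds: the transition state is central.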